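On seeing `C[c:9]1[cH:4]c(O)n[nH:8]1` beside `C[C@H:9]1[C+:4]=C(O)[N-][NH:8]1`, the forecaster thought of a hydrogen moving from one ring carbon to its neighbour. The drawn structures say as much. H4 sits on C4 in the five-membered ring, and C9, the ring carbon that carries the methyl group, is bonded to C4 and to N8. The C4-H4 bond breaks and the C9-H4 bond forms. The three reacting atoms H4, C4 and C9 make up a ring of three atoms at the transition state.

What does the ring give up? As drawn, the product has a saturated C9 with four substituents, a formal positive charge on C4 and a formal negative charge on a ring nitrogen. The forecaster reasoned that turning a stable, delocalised, neutral ring into such a charge-separated species would cost a great deal of energy. It reasoned that the hydroxyl group and the nitrogen lone pairs might ease the deficiency at C4 somewhat. The forecaster concluded that the barrier should lie at or above the energy of the product.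

Where along the path should the saddle point lie? The forecaster inferred that so costly a step would have a late transition state. The hydrogen was expected to stand closer to C9 than to C4.

How long should the two partial bonds be? The forecaster pictured a bridged hydrogen whose two bonds would both be stretched beyond a normal bond between carbon and hydrogen. It reasoned that the asymmetry should favour the forming bond.

Now the calculated geometry. The calculation starts with C4-H4 measuring 1.09 Å at the reactant end of the path. At the saddle point it finds C9-H4 at 1.17 Å and C4-H4 at 1.63 Å at the transition state. The path then ends with C9-H4 measuring 1.11 Å at the product end of the path.

How far have the bonds changed at that point? A word on definitions is needed here: bond orders are Wiberg bond orders in the IAO basis and charges are IAO charges, at B3LYP-D3(BJ)/def2-SVP. The calculation gives C9-H4 with a bond order of 0.70 at the transition state and C4-H4 with a bond order of 0.20. In terms of progress, on average the two forming and breaking bonds stand at 82% of their change in bond order. The ring bonds at C9 can be followed as well, and the calculation gives C9-C4 with a bond order of 1.13 and C9-N8 with a bond order of 1.03. As for the course of the path, the path runs in one stage.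

What charge does the migrating hydrogen carry? The calculation gives a charge of 0.15 e on H4 at the reactant end of the path, and then a charge of 0.22 e on H4 at the transition state.

How high is the climb? The convention comes in once: what follows is electronic energy at ωB97M-V/def2-TZVP on geometries from B3LYP-D3(BJ)/def2-SVP in the gas phase wherever nothing else is named, with each barrier counted from the minimum at the reactant end of the path. The calculation gives a barrier of 81.1 kcal/mol in electronic energy above the minimum at the reactant end of the path at ωB97M-V/def2-TZVP//B3LYP-D3(BJ)/def2-SVP in the gas phase. For the whole step it gives a reaction energy of 80.8 kcal/mol in electronic energy between the minima at the two ends of the path at ωB97M-V/def2-TZVP//B3LYP-D3(BJ)/def2-SVP in the gas phase.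

The guesses can now be taken one at a time. On the energy, the blind forecast of 80.0 kcal/mol for the barrier in electronic energy above the minimum at the reactant end of the path at ωB97M-V/def2-TZVP//B3LYP-D3(BJ)/def2-SVP in the gas phase came out 1.1 kcal/mol too low, which counts as a hit. On the position of the saddle point, the blind forecast that the transition state would be late holds: this is a late transition state. On the forming bond, the blind forecast of 1.27 Å for C9-H4 at the transition state came out 0.10 Å too long, which counts as a hit. On the breaking bond, the forecast of 1.40 Å for C4-H4 came out 0.23 Å too short.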